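`C[B:7](C)[C@H:2]1[CH:5]=[CH:4][CH:8]=[C:3]1c1ccc(C#N)cc1>>C[B:7](C)[C@@H:5]1[CH:2]=[C:3](c2ccc(C#N)cc2)[CH:8]=[CH:4]1`

`C[B:7](C)[C@H:2]1[CH:5]=[CH:4][CH:8]=[C:3]1C1CC1>>C[B:7](C)[C@@H:5]1[CH:2]=[C:3](C2CC2)[CH:8]=[CH:4]1`

The pair shown is made of two reactions of a single class: from left to right as drawn, a [1,5]-sigmatropic shift of a boryl group around a cyclopentadiene ring each time.

The same five-membered carbon ring and the same dimethylboryl group appear in both reactions. On the left-hand side of the 4-cyanophenyl member, as on that of the cyclopropyl member, the ring runs C2, C5, C4, C8, C3, and boron atom B7, with its two methyl groups, is attached at C2. The double bonds of this cyclopentadiene are C5-C4 and C8-C3. The right-hand side of each reaction is an isomer of its left-hand side, again a cyclopentadiene, with the boryl group at C5. For both members, B7-C5 is the new bond and B7-C2 is lost. In the ring, C2-C3 rises to a double bond, C4-C8 rises to a double bond, C5-C4 drops to a single bond and C8-C3 drops to a single bond.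

The one group changed from member to member is the substituent on C3: a 4-cyanophenyl ring in the one, a cyclopropyl ring in the other. C3 is an end of both C2-C3 and C8-C3, so on each side the group stands on an atom whose ring bonds change. On the left-hand side, C3 is bonded to C2, and the group stands next to the carbon that holds B7. On the right-hand side, C2 lies between C3 and C5, the carbon that holds B7.

At neither level is a structure relaxed again: reactants and products stand as optimised at B3LYP-D3(BJ)/def2-SVP; right-hand side less left-hand side, taken between the reactant and the product, each at its lowest located minimum: that is either member's reaction energy; two reaction energies within 1.0 kcal/mol of each other are too close to call; otherwise the more negative one is named as the lower; only the level changes; the reaction energies stay electronic and in the gas phase.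

Taken at B3LYP/def2-SVP, the reaction energy is 1.4 kcal/mol in the 4-cyanophenyl member's case and -0.2 kcal/mol in the cyclopropyl member's; the difference comes to 1.6 kcal/mol, and the lower value belongs to the cyclopropyl member.

At B3LYP-D3(BJ)/def2-SVP the 4-cyanophenyl member shows a reaction energy of 2.7 kcal/mol, the cyclopropyl member one of 1.1 kcal/mol, so that the cyclopropyl member lies 1.6 kcal/mol lower.

Subtracting the 4-cyanophenyl member's reaction energy from the cyclopropyl member's gives the energy of a formal exchange: the cyclopropyl member's reaction forwards, the 4-cyanophenyl member's backwards.

As the level changes, the 4-cyanophenyl member's reaction energy shifts by +1.3 kcal/mol, the cyclopropyl member's by +1.3 kcal/mol; the difference is -1.6 kcal/mol both times: unchanged to the tenth.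

From 53 reactions of this class 71 pairs were formed and counted: a pair's difference changes by a median of 0.5 kcal/mol, against 1.2 kcal/mol for a reaction energy alone, both as sizes; in eight pairs out of ten the change is 0.9 kcal/mol or less; a lower member can be named at B3LYP/def2-SVP in 41 pairs: at B3LYP-D3(BJ)/def2-SVP the same member is lower in 36, the other in none, and the call is too close in 5; this pair is part of that count.

Looking ahead to the next pair of this class, take the difference as it stands at B3LYP/def2-SVP and use that value at B3LYP-D3(BJ)/def2-SVP: eight pairs out of ten stay within 0.9 kcal/mol; the ranking is kept in 36 of 41 ranked pairs; one reaction energy alone shifts by 1.2 kcal/mol in the median, at least double the 0.5 kcal/mol of a difference; agreement between the two settings is counted; the accuracy of either level is a separate matter.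

In this pair the difference is the same to the tenth at both settings, within the rule's 0.9 kcal/mol; and the cyclopropyl member keeps the lower reaction energy from B3LYP/def2-SVP to B3LYP-D3(BJ)/def2-SVP.

How often such an estimate holds was counted on some computed cases of the class; for further cases it may hold less often.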